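`C[Se@@:9](=[O:6])[C:3]1([CH2:4]C#N)CCC1`

Five atoms form the ring in which the bonds change at the transition state: Se9, O6, H4, C4 and C3. The step as drawn is `C[Se@@:9](=[O:6])[C:3]1([CH2:4]C#N)CCC1>>C[Se:9][OH:6].N#C[CH:4]=[C:3]1CCC1`. As drawn, from left to right, this step is a selenoxide syn elimination.

In the reactant, Se9 carries a methyl group and the doubly bonded O6, and it is joined to C3, a carbon of a four-membered ring. C3 also bears C4, a methylene carbon that holds the cyano group and H4. H4-O6 forms. H4-C4 and C3-Se9 break. In the drawing, C4-C3 rises to a double bond and Se9-O6 drops to a single bond. One product, `C[Se:9][OH:6]`, holds Se9 with its methyl group, bound to O6, and O6 now carries the former H4. The other, `N#C[CH:4]=[C:3]1CCC1`, keeps the cyano group on C4, and the four-membered ring stays on C3. No atom outside the ring gains or loses a bond in the drawing.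

The path can now be followed through H4, which passes from C4 to O6, and through C3-Se9, the bond that breaks at the selenium. The setting, unless another is named: electronic energy, B3LYP-D3(BJ)/def2-SVP, the gas phase, with a barrier measured from the minimum at the reactant end of the path. By bond order is meant the Wiberg bond order in the IAO basis. Look at the two bonds to H4 and at C3-Se9: 25% of the way along the stretch of the path in which the bonds change, the electronic energy at B3LYP-D3(BJ)/def2-SVP in the gas phase lies 10.5 kcal/mol above the minimum at the reactant end of the path; H4-O6 measures 1.47 Å (bond order 0.23), H4-C4 measures 1.18 Å (0.66), C3-Se9 measures 2.29 Å (0.65).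

Where does the transition state lie? 32% of the stretch of the path in which the bonds change lies before the transition state. As for the bonds themselves, at the transition state the three forming and breaking bonds stand, on average, at 44% of their change in bond order; under 40% counts as early and over 60% as late, so it is central; the per cent of the stretch measures something else, the place on the way.

How high is the barrier? The climb comes out as a barrier of 13.0 kcal/mol at B3LYP-D3(BJ)/def2-SVP in the gas phase, in electronic energy, above the minimum at the reactant end of the path. Beside it stands a barrier of 19.2 kcal/mol at ωB97M-V/def2-TZVP//B3LYP-D3(BJ)/def2-SVP in the gas phase, in electronic energy, above the minimum at the reactant end of the path.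

Do the two bonds to H4 change together or one after the other? Along the path H4-C4 and H4-O6 change together. On the stretch itself, H4-C4 reaches half of its change at 31% of the stretch of the path in which the bonds change, and H4-O6 reaches half of its change at 32% of that stretch. The path runs in one stage.

Where does C3-Se9 stand beside the two bonds to H4? H4-O6 is further along than C3-Se9 at the transition state, and H4-C4 is further along than C3-Se9 at the transition state. For this bond, C3-Se9 reaches half of its change at 43% of the stretch of the path in which the bonds change.

Now look again at H4-O6, H4-C4 and C3-Se9: 75% of the way along the stretch of the path in which the bonds change, the electronic energy at B3LYP-D3(BJ)/def2-SVP in the gas phase lies 0.1 kcal/mol above the minimum at the reactant end of the path; H4-O6 measures 0.98 Å (bond order 0.80), H4-C4 measures 1.95 Å (0.07), C3-Se9 measures 2.69 Å (0.16).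

From the point at 75% of that stretch the energy has 9.9 kcal/mol yet to fall to the minimum at the product end of the path. The whole step carries a reaction energy of -9.8 kcal/mol at B3LYP-D3(BJ)/def2-SVP in the gas phase, in electronic energy, between the minima at the two ends of the path.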